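What joins to what when these two ketene molecules meet, atom by atom?

Start from the drawing: `CC(C)[CH:3]=[C:4]=O.CC(C)[CH:6]=[C:2]=O>>CC(C)[C@@H:3]1[C:4](=O)[C@@H:6](C(C)C)[C:2]1=O`. C3 and C6 each carry an isopropyl group and one hydrogen, and C4 and C2 each carry one oxygen by a double bond. The step drawn here, read from left to right, is a [2+2] cycloaddition of two ketenes to a cyclobutane-1,3-dione.

On the left stand two separate molecules of one and the same compound. In one of them C3 is doubly bonded to C4; in the other C6 is doubly bonded to C2. Only the labels tell the two apart. On the right stands a single molecule, and its skeleton holds a four-membered ring of carbon atoms. C3-C2 forms as a new bond, joining the isopropyl-bearing carbon of one molecule to the oxygen-bearing carbon of the other. C4-C6 forms as a new bond of the same kind, with the roles of the two molecules exchanged. C3-C4 drops to a single bond, and C6-C2 drops to a single bond. The oxygen-bearing carbons C4 and C2 lie opposite each other in the ring, and C3 and C6 lie opposite each other. Both C3 and C6 are drawn as stereocentres.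

Both levels are run on one set of geometries, from B3LYP-D3(BJ)/def2-SVP; electronic energies in the gas phase are used throughout; each reaction energy is taken between the separate, relaxed molecules of the two sides. At B3LYP/def2-SVP this step's reaction energy is -25.8 kcal/mol; at B3LYP-D3(BJ)/def2-SVP it is -32.5 kcal/mol; the shift is -6.7 kcal/mol. Over 52 counted steps of this class, shifts run from -7.9 kcal/mol to -5.2 kcal/mol in eight cases of ten, with a median of -7.3 kcal/mol; this step, one of those counted, lies inside that span. Given a further step of the class, its reaction energy at B3LYP/def2-SVP less 7.3 kcal/mol stands for the one at B3LYP-D3(BJ)/def2-SVP, with a margin of 2.1 kcal/mol, as far as that span reaches from the median; such a margin covers the move from one level to the other and says nothing of the error left at the second. On this step: -25.8 kcal/mol less 7.3 kcal/mol gives -33.1 kcal/mol; the calculation at B3LYP-D3(BJ)/def2-SVP has -32.5 kcal/mol; the difference, 0.6 kcal/mol, is inside the margin.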